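Take `COC[N:9]=[N+:7]=[N-:6].COC(=O)OC[C:5]#[CH:2]>>COC[n:9]1[n:7][n:6][c:5](COC(=O)OC)[cH:2]1`: the bonds to make are N9-C2 and N6-C5. No pair of atoms joined on the left comes apart on the right, for N7-N6 and C2-C5 both stand in the ring of the product. N9 carries the methoxymethyl group, C5 carries a methylene linked through oxygen to the methyl carbonate group, and C2 carries hydrogen. The product holds a five-membered ring.

As drawn, from left to right, this step is a 1,3-dipolar cycloaddition of an azide to an alkyne.

Where do the structures come from? The saddle point and the minima on both sides were optimised at B3LYP-D3(BJ)/def2-SVP, and every other level here is a single point on those geometries. Two questions stay open. What does each other level do to the barrier, and how high does the barrier stand at each of them?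

The shifts settle the first question. What follows is electronic energy at B3LYP-D3(BJ)/def2-SVP in the gas phase wherever nothing else is named, with each barrier counted from the separated molecules. Start with the one other level built on the same functional, where the basis set alone differs. Set against B3LYP-D3(BJ)/def2-SVP, B3LYP-D3(BJ)/6-31G(d)//B3LYP-D3(BJ)/def2-SVP moves the barrier, counted from the separated molecules, by 0.9 kcal/mol, which counts as about the same, both in electronic energy in the gas phase.

Next come three levels that share a second functional and differ in basis set. The first of them keeps the basis set of the geometry's own level: set against B3LYP-D3(BJ)/def2-SVP, ωB97X-D/def2-SVP//B3LYP-D3(BJ)/def2-SVP raises the barrier, counted from the separated molecules, by 3.7 kcal/mol, both in electronic energy in the gas phase. With a second basis set, set against B3LYP-D3(BJ)/def2-SVP, ωB97X-D/6-311+G(d,p)//B3LYP-D3(BJ)/def2-SVP raises the barrier, counted from the separated molecules, by 5.7 kcal/mol, both in electronic energy in the gas phase. With a third, set against B3LYP-D3(BJ)/def2-SVP, ωB97X-D/def2-TZVP//B3LYP-D3(BJ)/def2-SVP raises the barrier, counted from the separated molecules, by 8.0 kcal/mol, both in electronic energy in the gas phase. One level remains, on a third functional: set against B3LYP-D3(BJ)/def2-SVP, ωB97M-V/def2-TZVP//B3LYP-D3(BJ)/def2-SVP raises the barrier, counted from the separated molecules, by 5.7 kcal/mol, both in electronic energy in the gas phase.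

Now the barriers themselves, in the same order. The reference point is a barrier above the separated molecules, in electronic energy at B3LYP-D3(BJ)/def2-SVP in the gas phase that comes to 11.2 kcal/mol. Beside it stands a barrier above the separated molecules, in electronic energy at B3LYP-D3(BJ)/6-31G(d)//B3LYP-D3(BJ)/def2-SVP in the gas phase that comes to 10.3 kcal/mol. The first level of the group of three has a barrier above the separated molecules, in electronic energy at ωB97X-D/def2-SVP//B3LYP-D3(BJ)/def2-SVP in the gas phase that comes to 14.9 kcal/mol. The second of the group has a barrier above the separated molecules, in electronic energy at ωB97X-D/6-311+G(d,p)//B3LYP-D3(BJ)/def2-SVP in the gas phase that comes to 16.9 kcal/mol. The third of the group has a barrier above the separated molecules, in electronic energy at ωB97X-D/def2-TZVP//B3LYP-D3(BJ)/def2-SVP in the gas phase that comes to 19.2 kcal/mol. The remaining level has a barrier above the separated molecules, in electronic energy at ωB97M-V/def2-TZVP//B3LYP-D3(BJ)/def2-SVP in the gas phase that comes to 16.9 kcal/mol.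

How do the two sides of the reaction stand against each other at these levels? The geometry's own level gives a -79.0 kcal/mol reaction energy between the separate, relaxed molecules of the two sides, in electronic energy at B3LYP-D3(BJ)/def2-SVP in the gas phase. Its partner in the functional gives a -80.0 kcal/mol reaction energy between the separate, relaxed molecules of the two sides, in electronic energy at B3LYP-D3(BJ)/6-31G(d)//B3LYP-D3(BJ)/def2-SVP in the gas phase. For the group of three, the computed values open with a -85.7 kcal/mol reaction energy between the separate, relaxed molecules of the two sides, in electronic energy at ωB97X-D/def2-SVP//B3LYP-D3(BJ)/def2-SVP in the gas phase. Its second member gives a -79.7 kcal/mol reaction energy between the separate, relaxed molecules of the two sides, in electronic energy at ωB97X-D/6-311+G(d,p)//B3LYP-D3(BJ)/def2-SVP in the gas phase. Its third member gives a -77.3 kcal/mol reaction energy between the separate, relaxed molecules of the two sides, in electronic energy at ωB97X-D/def2-TZVP//B3LYP-D3(BJ)/def2-SVP in the gas phase. The remaining level closes the series with a -78.5 kcal/mol reaction energy between the separate, relaxed molecules of the two sides, in electronic energy at ωB97M-V/def2-TZVP//B3LYP-D3(BJ)/def2-SVP in the gas phase.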